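Which bonds change when `COC(=O)c1ccc([C:1](=[O:3])[N:4](C)[SiH3:6])cc1>>COC(=O)c1ccc(/[C:1]([O:3][SiH3:6])=[N:4]\C)cc1` runs, and how high is the barrier of this step?

Si6-O3 has to form and Si6-N4 has to break: one bond is made and one is broken outright. In the same step, N4-C1 rises to a double bond and C1-O3 drops to a single bond.

Let us read the structures slowly. On the left stands an amide: C1 carries a double bond to O3 and a single bond to N4, and N4 bears a methyl group and a silyl group, whose silicon Si6 holds three hydrogens. C1 is also attached to a benzene ring. That ring is six-membered, and its opposite position carries a methyl ester group. The ring and the ester group look the same on both sides of the arrow, and none of their bonds stands among the changes. The event is confined to four atoms: C1, O3, N4 and Si6.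

On the right, the silyl group sits on O3, O3 is singly bonded to C1, and C1 is doubly bonded to N4, which now bears the methyl group alone.

Now count the bonds at each atom. N4 has three on the left, to C1, the methyl carbon and Si6, and three on the right, two of them to C1 and one to the methyl carbon. O3 has two on both sides: both to C1 on the left, one to C1 and one to Si6 on the right. Si6 has four on both sides, and so has C1. Neither structure is drawn with a formal charge.

N4 and O3 are both bonded to C1, so the silyl group passes between two atoms attached to the same carbon. The move from nitrogen to oxygen is one step, with one saddle point between the two minima. What remains is the height of that saddle point.

Energies are electronic, at B3LYP-D3(BJ)/def2-SVP; the barrier is counted from the minimum at the reactant end of the path; each number in a solvent rests on single points at the gas-phase geometries and is set against the gas phase; 0.5 kcal/mol or less counts as about the same. For this silicon transfer the calculation finds a barrier of 11.9 kcal/mol in the gas phase. Acetonitrile raises the barrier by 0.6 kcal/mol in the conductor-like model and leaves it unchanged to the tenth of a kcal/mol in SMD: the second counts as about the same as in the gas phase. Toluene raises the barrier by 0.3 kcal/mol in the conductor-like model and raises it by 0.1 kcal/mol in SMD: both count as about the same as in the gas phase. Acetonitrile and toluene leave the barrier about where the other does, 0.3 kcal/mol apart, both in the conductor-like model. The charges are IAO charges. The labelled atoms are the amide carbon C1, its oxygen O3, the nitrogen N4 and the silicon Si6, and at them Si6-O3 forms, Si6-N4 breaks, N4-C1 rises to a double bond and C1-O3 drops to a single bond. Signs aside, the labelled atoms bear about as much charge at the transition state as at the reactant end of the path. Of every 100 steps computed alike whose labelled atoms bear about as much charge, signs aside, at the transition state, acetonitrile in the conductor-like model lowers the barrier in 46, leaves it about the same in 36 and raises it in 18: this step is one of the 18 with the higher barrier; in SMD acetonitrile leaves this step's barrier about the same.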